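Which bonds have to be made and broken, and between which labelled atoms, in `N[C@@H:7]1[C:1](=O)[O:8][CH2:4]1>>[O:8]=[CH2:4].N[CH:7]=[C:1]=O`? A carbon-carbon bond breaks, a carbon-oxygen bond breaks, a carbon-carbon single bond becomes a double bond and a carbon-oxygen single bond becomes a double bond: this pattern the step shares with the other members of its class, steps that start from one molecule, all from two public data sets, all recomputed at one level. For the class it counts which bonds change and which of them share an atom, nothing else in the molecule; no member has more than 9 non-hydrogen atoms.

What do you have on the left? You have one molecule with a four-membered ring, and you can walk round it like this: C7, C1, O8, C4, and back to C7. The ring is a lactone. C1 is the carbonyl carbon: it carries a doubly bonded oxygen outside the ring and a single bond to the ring oxygen O8. C4 is a methylene carbon, bonded to O8 on one side and to C7 on the other. C7 is the stereocentre of the ring, and beside its two ring bonds it bears an amino group and one hydrogen.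

Where does the ring open? It opens at two opposite sides: C7-C4 breaks and O8-C1 breaks, and these two bonds share no atom. What do you have on the right? You have two molecules, each with one new double bond. C4-O8 rises to a double bond, and C4 and O8 now make up formaldehyde, `C=O`. C7-C1 rises to a double bond, which gives aminoketene, `N[CH:7]=[C:1]=O`: C1 now bears two double bonds, one to C7 and one to its carbonyl oxygen, and C7 bears the double bond, the amino group and one hydrogen.

One level throughout, B3LYP-D3(BJ)/def2-SVP, geometries and harmonic frequencies included; 298.15 K, an ideal gas at 1 atm; in this class one molecule passes through the saddle point; each barrier is taken from the minimum at the reactant end of the path. From electronic to Gibbs free energy a barrier adds three changes: zero-point energy, thermal enthalpy, and entropy times minus the temperature. In electronic energy the barrier is 51.3 kcal/mol, in free energy 46.7 kcal/mol: this step's correction comes to -4.6 kcal/mol. The entropy term alone comes to -1.4 kcal/mol: a single molecule keeps its translation and nearly all its rotation on the way to the saddle point. 90 steps of the class are counted: their median correction is -3.5 kcal/mol, and four of five run from -4.6 kcal/mol to -2.7 kcal/mol; this step's correction lies at the lower end of that range. For a further step of the class: its electronic barrier less 3.5 kcal/mol, margin 1.1 kcal/mol: enough in at least four of five counted steps. Here: 51.3 kcal/mol less 3.5 kcal/mol leaves 47.8 kcal/mol, against 46.7 kcal/mol computed: 1.1 kcal/mol apart, inside the margin. This step's electronic barrier is better taken from ωB97M-V/def2-TZVP, which on the same geometries gives 58.7 kcal/mol.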